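I start with what the forecaster had. It had the structures, the bonds that change, the level, the medium and the question. It had no number of the calculation. I take the same view and draw the step: `O=[C:3]1[CH:9]=[C:1](c2ccccn2)[C@@H:2]1F>>O=[C:3]=[CH:9]/[C:1](c1ccccn1)=[CH:2]\F`.

I read the left side. A four-membered ring holds C3, C9, C1 and C2. C3 carries the carbonyl oxygen. C1 carries the pyridyl group. C2 carries the fluorine and one hydrogen. C9 carries one hydrogen. I read the right side. The ring is gone. C3-C2 breaks. C3-C9 rises to a double bond, and C3 ends up between C9 and the oxygen in a ketene unit. C9-C1 drops to a single bond. C1-C2 rises to a double bond, and the fluorine now sits on that new double bond.

The step drawn here, read from left to right, is an electrocyclic ring opening of a cyclobutenone to a vinylketene.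

Now the forecast, step by step. The forecaster reasoned that opening the four-membered ring and gaining a conjugated ketene would release energy. That release should pull the transition state toward the reactant side. The forecaster argued that the breaking bond would need heavy stretching before the new pi system took over. It concluded that the transition state should be central. The forecaster expected C3-C2 at that point to be stretched past a normal single bond and still short of broken.

Then the height. The pyridyl group on C1 was expected to help a little, since it should stabilize the delocalized transition structure. The forecaster judged the fluorine on C2 to be the decisive group. It reasoned that the fluorine would rotate inward, toward the ketene chain, on the way to the drawn product. Its filled lone pairs should then push into the region where the breaking bond turns into the new pi bond. That repulsion should add a penalty. The forecaster concluded that the barrier would combine the intrinsic cost of opening the ring with this penalty and would lose a part of it to the pyridyl group.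

I leave the forecast there and turn to the calculation. What follows is electronic energy at ωB97M-V/def2-TZVP on geometries from B3LYP-D3(BJ)/def2-SVP in the gas phase wherever nothing else is named, with each barrier counted from the minimum at the reactant end of the path. I begin with the shape of the path. The path runs in one stage. Between its two ends stands a reaction energy in electronic energy between the minima at the two ends of the path at ωB97M-V/def2-TZVP//B3LYP-D3(BJ)/def2-SVP in the gas phase that comes to -0.6 kcal/mol.

I check the medium next. Going from the gas phase to the SMD (solvation model based on density) continuum model of acetonitrile at B3LYP-D3(BJ)/def2-SVP, in electronic energy, raises the barrier, counted from the reactant at its lowest located minimum, by 1.9 kcal/mol. Going from the gas phase to the SMD (solvation model based on density) continuum model of toluene at B3LYP-D3(BJ)/def2-SVP, in electronic energy, raises the barrier, counted from the reactant at its lowest located minimum, by 1.4 kcal/mol.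

Now the height itself, level by level. Keeping the structures of the saddle point and of the minima on both sides as B3LYP-D3(BJ)/def2-SVP gave them, the barrier in electronic energy above the minimum at the reactant end of the path in the gas phase is 34.0 kcal/mol at B3LYP-D3(BJ)/def2-SVP, 35.3 kcal/mol at B3LYP/6-31G(d), 39.1 kcal/mol at ωB97X-D/def2-SVP, 38.1 kcal/mol at ωB97X-D/def2-TZVP and 37.5 kcal/mol at ωB97M-V/def2-TZVP. The blind forecast of 34.0 kcal/mol for the barrier in electronic energy above the minimum at the reactant end of the path at ωB97M-V/def2-TZVP//B3LYP-D3(BJ)/def2-SVP in the gas phase lies 3.5 kcal/mol under the calculated value.

I move to the breaking bond. The optimised structures have C3-C2 at 1.57 Å at the reactant end of the path and C3-C2 at 2.12 Å at the transition state. The forecast of 2.12 Å for C3-C2 is exactly the calculated value and counts as a hit.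

I want all four changing bonds now, and I fix the convention for them. Bond orders are Wiberg bond orders in the IAO basis and charges are IAO charges, at B3LYP-D3(BJ)/def2-SVP. I start with C3-C2 with a bond order of 0.40 at the transition state and C3-C9 with a bond order of 1.35. I add C1-C2 with a bond order of 1.28 and C9-C1 with a bond order of 1.34. C3-C2 has made 59% of its change in bond order.

The two carbons of the breaking bond come next. I set a charge of 0.35 e on C3 at the reactant end of the path beside a charge of 0.40 e on C3 at the transition state. For the other end, I set a charge of 0.12 e on C2 at the reactant end of the path beside a charge of 0.05 e on C2 at the transition state.

One question remains, the position of the saddle point along the path. The blind forecast that the transition state would be central holds: the transition state is central.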